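`C[C@:4]1(c2ccc(C#N)cc2)[CH:8]=[CH:3][O:2]1>>C/[C:4](c1ccc(C#N)cc1)=[CH:8]/[CH:3]=[O:2]`

`C[C@@:4]1(c2c(F)c(F)c(F)c(F)c2F)[CH:8]=[CH:3][O:2]1>>C/[C:4](c1c(F)c(F)c(F)c(F)c1F)=[CH:8]/[CH:3]=[O:2]`

Taken from left to right as drawn, the one reaction is a four-electron ring opening of a 2H-oxete and so is the other.

Same in both reactions: the left-hand side is a four-membered ring of three carbons and one oxygen, with one carbon-carbon double bond inside it. By the labels, the ring runs from C4 to C8 to C3 to O2 and closes back on C4. C4 is the saturated ring carbon, carrying a methyl group and an aryl group, while C8 and C3 carry one hydrogen each. The right-hand side is an open chain that runs from C4 through C8 and C3 to O2, and it ends in an aldehyde.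

Bond changes, told once for both: O2-C4 breaks, and this opens the ring. O2-C3 rises to a double bond. C8-C4 rises to a double bond. C3-C8 drops to a single bond. Every atom pair bonded on the right-hand side is already bonded on the left-hand side.

The one changed group is the aryl group on C4: 4-cyanophenyl in the 4-cyanophenyl member, pentafluorophenyl in the pentafluorophenyl member. On both sides it sits directly on C4, an atom whose bonds change. In the 4-cyanophenyl member, the cyano group stands para to the aryl carbon bonded to C4. In the pentafluorophenyl member, fluorine occupies all five remaining aryl positions, two of them ortho to that carbon.

The level B3LYP-D3(BJ)/def2-SVP and electronic energy are common to the four reaction energies; right-hand side less left-hand side, taken between the reactant and the product, each at its lowest located minimum: that is either member's reaction energy; a difference of 1.0 kcal/mol or less is too close to call; above that, the lower reaction energy is the more negative or less positive one; the four numbers rest on the structures optimised in the gas phase. The 4-cyanophenyl member has a reaction energy of -27.5 kcal/mol in the gas phase, the pentafluorophenyl member one of -29.2 kcal/mol; the difference comes to 1.7 kcal/mol, and the lower value belongs to the pentafluorophenyl member. Taken in a conductor-like polarizable continuum model of acetonitrile, the reaction energy is -29.8 kcal/mol in the 4-cyanophenyl member's case and -31.0 kcal/mol in the pentafluorophenyl member's; the pentafluorophenyl member's reaction energy is the lower of the two, by 1.2 kcal/mol. On paper, the pentafluorophenyl member's reaction forwards and the 4-cyanophenyl member's backwards add up to an exchange, whose energy is the pentafluorophenyl member's reaction energy less the 4-cyanophenyl member's. The step from the gas phase to the conductor-like model of acetonitrile changes the reaction energy of the 4-cyanophenyl member by -2.3 kcal/mol and that of the pentafluorophenyl member by -1.8 kcal/mol; that takes the difference from -1.7 kcal/mol to -1.2 kcal/mol: a change of 0.5 kcal/mol. The count for this class covers 368 pairs built from 264 reactions: this change of medium shifts a reaction energy by 1.0 kcal/mol and the difference within a pair by 0.6 kcal/mol, median sizes; in eight pairs out of ten the difference changes by at most 1.1 kcal/mol; ranking is possible in the gas phase for 303 pairs: in the conductor-like model of acetonitrile the ranking comes out the same in 289, opposite in none, too close to call in 14; this pair was itself counted. Looking ahead to the next pair of this class, carry the difference in the gas phase over unchanged; eight times out of ten the difference in the conductor-like model of acetonitrile lies within 1.1 kcal/mol of that; the ranking is kept in 289 of 303 ranked pairs; single reaction energies are shifted more, but less than twice as much: 1.0 kcal/mol against 0.6 kcal/mol in the median; what is measured is the change of medium, not the error of the continuum model. This pair's own difference changes by 0.5 kcal/mol between the two settings, within the rule's 1.1 kcal/mol; the pentafluorophenyl member stays the lower member, in the gas phase and in the conductor-like model of acetonitrile.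

How often such an estimate holds was counted on some computed cases of the class; for further cases it may hold less often.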